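`[CH:5]#[N+:4][NH-:8].C/[CH:7]=[CH:9]\CO`

Two new bonds have to be made here, one from C5 and one from N8 of `[CH:5]#[N+:4][NH-:8]`, and both end on the alkene carbons C7 and C9 of `C/[CH:7]=[CH:9]\CO`. Nothing has to break outright. C7-C9 drops to a single bond, and C5-N4, drawn triple in the reactant, is drawn double in the product. The link between N4 and N8 is drawn single on both sides, and the formal charges drawn on N4 and N8 are absent from the closed ring. C5 and N8 each keep their one hydrogen. The chain C5, N4, N8 spans the two alkene carbons, so a ring of five atoms closes. The alkene has two different ends: C7 carries the methyl group, C9 carries the hydroxymethyl group, and the two groups are drawn cis. No bond to the hydroxyl oxygen changes on either path.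

That makes a fork. On path 1, C5-C7 forms and N8-C9 forms: `[CH:5]#[N+:4][NH-:8].C/[CH:7]=[CH:9]\CO>>C[C@H:7]1[CH:5]=[N:4][NH:8][C@H:9]1CO`. On path 2 the pairing is crossed, C5-C9 forms and N8-C7 forms: `[CH:5]#[N+:4][NH-:8].C/[CH:7]=[CH:9]\CO>>C[C@@H:7]1[NH:8][N:4]=[CH:5][C@@H:9]1CO`. The two products, `C[C@H:7]1[CH:5]=[N:4][NH:8][C@H:9]1CO` and `C[C@@H:7]1[NH:8][N:4]=[CH:5][C@@H:9]1CO`, have the same five ring atoms and the same two groups. On path 1, C7 with its methyl group ends up bonded to C5, and C9 with its hydroxymethyl group ends up bonded to N8; on path 2 those two connections are swapped.

What I want to know before setting this up comes down to three questions. How far apart are the reacting atoms at each transition state? How high is each barrier? And what differs in the charges on those atoms between the two paths?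

A note on terms: the bond orders are of Wiberg's kind, in the IAO basis and the charges are IAO charges, at B3LYP-D3(BJ)/def2-SVP. At the transition state of both paths the reacting atoms form a ring of five atoms. How far along is each path there? The transition state is early in both paths. In the computed structures the two new bonds stand at 2.18 Å for C5-C7 and 2.58 Å for N8-C9 at the transition state of path 1, against 2.26 Å for C5-C9 and 2.44 Å for N8-C7 at the transition state of path 2.

Now the energy question. The level is ωB97M-V/def2-TZVP//B3LYP-D3(BJ)/def2-SVP in the gas phase and the energies are given in electronic energy, unless something else is named; a barrier is counted from the separated molecules. Setting the two saddle points side by side in the calculation, going from path 1 to path 2 raises the barrier in electronic energy above the separated molecules at ωB97M-V/def2-TZVP//B3LYP-D3(BJ)/def2-SVP in the gas phase by 2.2 kcal/mol, from 5.2 kcal/mol to 7.4 kcal/mol. Path 1 is favoured over path 2, of the paths computed. The calculation has a second pair of barriers as well: the barrier in electronic energy above the separated molecules at B3LYP-D3(BJ)/def2-SVP in the gas phase on path 2, 4.0 kcal/mol, is higher than that on path 1, 1.0 kcal/mol. What about the products themselves? The reaction energy in electronic energy between the separate, relaxed molecules of the two sides at ωB97M-V/def2-TZVP//B3LYP-D3(BJ)/def2-SVP in the gas phase on path 1, -71.0 kcal/mol, and that on path 2, -70.8 kcal/mol, are about the same.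

That leaves the charges at the two saddle points. Start with N8, which carries the negative formal charge as drawn: the charge on N8 at the transition state of path 2, -0.35 e, is more positive than that at the transition state of path 1, -0.40 e. Then comes C5, the carbon end of the chain, where the charge on C5 at the transition state of path 2, -0.18 e, is more negative than that at the transition state of path 1, -0.11 e. Does the charge on C5 at the transition state go along with the barrier in this pair?

In this pair the lower barrier in electronic energy above the separated molecules at ωB97M-V/def2-TZVP//B3LYP-D3(BJ)/def2-SVP in the gas phase goes with the less negative charge on C5 at the transition state.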